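`CC[N:4]=[N+:5]=[N-:8].c1coc([C:1]#[CH:6])n1>>CC[n:4]1[n:5][n:8][c:1](-c2ncco2)[cH:6]1`

`CC[N:4]=[N+:5]=[N-:8].c1cc([C:1]#[CH:6])ccn1>>CC[n:4]1[n:5][n:8][c:1](-c2ccncc2)[cH:6]1`

Taken from left to right as drawn, the one reaction is a 1,3-dipolar cycloaddition of an azide to an alkyne and so is the other.

A single group separates the two reactions: the ring on C1. In the oxazol-2-yl member this ring is five-membered and is joined to C1 through the carbon between its oxygen and its nitrogen; in the 4-pyridyl member it is six-membered and is joined to C1 through the carbon para to its nitrogen. In each member the left-hand side holds two molecules: ethyl azide, with the ethyl group on N4 and the chain N4, N5, N8, and an alkyne whose triple bond joins C1 to C6, with a hydrogen on C6. The right-hand side holds one molecule, with a five-membered ring of N4, N5, N8, C1 and C6. Two bonds stand there that the left-hand side lacks: N4-C6 and N8-C1. The drawing breaks none of the bonds among these atoms: N4-N5, N5-N8 and C6-C1 persist as ring bonds, while the triple bond of the alkyne, the two double bonds of the azide and the formal charges on N5 and N8 are gone. The changed group stands directly on C1, an atom whose bonds change, on both sides: on an alkyne carbon on the left, and on a ring carbon between N8 and C6 on the right.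

The level B3LYP-D3(BJ)/def2-SVP and electronic energy are common to the four reaction energies; the four numbers rest on the structures optimised in the gas phase; two reaction energies within 1.0 kcal/mol of each other are too close to call; otherwise the more negative one is named as the lower; either member's reaction energy is a difference between the separate, relaxed molecules of the two sides: right-hand side less left-hand side.

In the gas phase the oxazol-2-yl member shows a reaction energy of -78.4 kcal/mol, the 4-pyridyl member one of -76.9 kcal/mol: the oxazol-2-yl member is lower in reaction energy by 1.5 kcal/mol.

In a conductor-like polarizable continuum model of toluene, -79.3 kcal/mol is computed as the reaction energy of the oxazol-2-yl member, -78.1 kcal/mol as that of the 4-pyridyl member: a difference of 1.2 kcal/mol, and the oxazol-2-yl member lies lower.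

Run the 4-pyridyl member's reaction forwards and the oxazol-2-yl member's backwards, on paper: the energy of that exchange is the 4-pyridyl member's reaction energy less the oxazol-2-yl member's.

As the medium changes, the oxazol-2-yl member's reaction energy shifts by -0.9 kcal/mol, the 4-pyridyl member's by -1.2 kcal/mol; the difference reads +1.5 kcal/mol in the gas phase and +1.2 kcal/mol in the conductor-like model of toluene and so changes by 0.3 kcal/mol.

From 327 reactions of this class 420 pairs were formed and counted: 0.2 kcal/mol is the median size of a difference's change, 0.6 kcal/mol that of a reaction energy's shift; in eight pairs out of ten the change is 0.6 kcal/mol or less; a lower member is named in the gas phase in 264 pairs; in the conductor-like model of toluene that member stays lower in 237, gives way in none, and the call is too close in 27; this pair is part of that count.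

For a pair of the class that was not counted, the difference in the conductor-like model of toluene can be put equal to the one in the gas phase, a rule that is off by 0.6 kcal/mol or less eight times out of ten; in 237 of the 264 ranked pairs the lower member stays the same; for a single reaction energy the median shift is 0.6 kcal/mol, two times the difference's 0.2 kcal/mol or more; the counts compare one setting with the other and give no verdict on the continuum model.

In this pair the difference changes by 0.3 kcal/mol, within the rule's 0.6 kcal/mol; and the oxazol-2-yl member keeps the lower reaction energy from the gas phase to the conductor-like model of toluene.

How often such an estimate holds was counted on some computed cases of the class; for further cases it may hold less often.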